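The 3-nitrophenyl member: `CO[C:2]1=[N:6][C@H:9](c2cccc([N+](=O)[O-])c2)[CH2:7]1>>CO[C:2](/[N:6]=[CH:9]/c1cccc([N+](=O)[O-])c1)=[CH2:7]`. The 1,3-dioxolan-2-yl member: `CO[C:2]1=[N:6][C@H:9](C2OCCO2)[CH2:7]1>>CO[C:2](/[N:6]=[CH:9]/C1OCCO1)=[CH2:7]`. The pair shown is made of two reactions of a single class: each time, from left to right as drawn, a four-electron ring opening of a 1-azetine.

Same in both, left-hand side: a four-membered ring carrying a methoxy group. Going round that ring, C2 holds the methoxy group and a double bond to N6; N6 is bonded to C9, C9 to C7, and C7 back to C2. Same in both, right-hand side: an open chain with no ring through these four atoms, C7 now a methylene end and C9 the carbon at the far end of the chain, with one hydrogen on it. Bond changes, told once for both members: C7-C9 breaks. C7-C2 rises to a double bond. N6-C9 rises to a double bond. C2-N6 drops to a single bond.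

The one thing that differs is the group on C9, and C9 is itself an atom whose bonds change. So the group sits directly on such an atom on both sides: on a ring carbon on the left, on a double-bonded chain carbon on the right. In the 3-nitrophenyl member, that group is a benzene ring joined to C9 through one of its carbons, with the nitro group further off, at a meta position. In the 1,3-dioxolan-2-yl member, it is a dioxolane ring joined to C9 through the carbon between its two oxygens.

Both reaction energies are defined alike: the difference between the reactant and the product, each at its lowest located minimum, with the left-hand side subtracted; neither the kind of energy nor the medium changes: each number is an electronic reaction energy in the gas phase; lower means further towards the negative; at 1.0 kcal/mol or less apart, two reaction energies are too close to call; the four numbers rest on the structures optimised at B3LYP-D3(BJ)/def2-SVP. At B3LYP-D3(BJ)/def2-SVP the 3-nitrophenyl member shows a reaction energy of -5.2 kcal/mol, the 1,3-dioxolan-2-yl member one of 4.5 kcal/mol: a difference of 9.7 kcal/mol, and the 3-nitrophenyl member lies lower. At ωB97M-V/def2-TZVP the reaction energy of the 3-nitrophenyl member is 1.9 kcal/mol and that of the 1,3-dioxolan-2-yl member 9.1 kcal/mol: a difference of 7.2 kcal/mol, and the 3-nitrophenyl member lies lower. The difference, the 1,3-dioxolan-2-yl member's reaction energy less the 3-nitrophenyl member's, is what a formal exchange would cost or give: the 1,3-dioxolan-2-yl member's reaction forwards together with the 3-nitrophenyl member's backwards. Putting ωB97M-V/def2-TZVP in place of B3LYP-D3(BJ)/def2-SVP shifts the 3-nitrophenyl member's reaction energy by +7.1 kcal/mol and the 1,3-dioxolan-2-yl member's by +4.6 kcal/mol; the difference between the two changes by 2.5 kcal/mol, from +9.7 kcal/mol to +7.2 kcal/mol. In this class, where 399 pairs of 336 reactions are counted, a pair's difference changes by a median of 0.8 kcal/mol, against 5.2 kcal/mol for a reaction energy alone, both as sizes; in eight pairs out of ten the change is 1.6 kcal/mol or less; ranking is possible at B3LYP-D3(BJ)/def2-SVP for 308 pairs: at ωB97M-V/def2-TZVP the ranking comes out the same in 261, opposite in none, too close to call in 47; this pair is one of the pairs counted for the class. On a further pair from this class, the difference at ωB97M-V/def2-TZVP can be put equal to the one at B3LYP-D3(BJ)/def2-SVP, a rule that is off by 1.6 kcal/mol or less eight times out of ten; of the 308 ranked pairs the ranking survives in 261; for a single reaction energy the median shift is 5.2 kcal/mol: at least twice a difference's 0.8 kcal/mol; whether either level is right in itself, these counts do not say. The rule, applied to this pair, misses by 2.5 kcal/mol, outside the 1.6 kcal/mol allowed; the 3-nitrophenyl member stays the lower member, at B3LYP-D3(BJ)/def2-SVP and at ωB97M-V/def2-TZVP.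

How often such an estimate holds was counted on some computed cases of the class; for further cases it may hold less often.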